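Follow the step `[CH2:3]=[NH+:2][CH2-:7].CN(C)[CH:8]=[CH2:5]>>CN(C)[C@H:8]1[CH2:7][NH:2][CH2:3][CH2:5]1` along its path, and say where its transition state lies and how high it stands.

Two bonds have to be made, C3-C5 and C7-C8. No drawn bond has to be broken outright: C3-N2 drops to a single bond, and C5-C8 drops to a single bond. N2-C7 is drawn as a single bond on both sides of the arrow.

The step drawn here, read from left to right, is a 1,3-dipolar cycloaddition of an azomethine ylide to an alkene.

The dipole is `[CH2:3]=[NH+:2][CH2-:7]`. Its middle atom is N2, which bears one hydrogen and the formal positive charge. C3 is a methylene end joined to N2 by a double bond, and C7 is a methylene end joined to N2 by a single bond and bearing the formal negative charge. The alkene is `CN(C)[CH:8]=[CH2:5]`. C8 carries the dimethylamino group, and C5 is the bare methylene end. The two nitrogen-methyl bonds of that group stay as drawn.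

The product is `CN(C)[C@H:8]1[CH2:7][NH:2][CH2:3][CH2:5]1`, which has no formal charges. Its ring has five atoms: C8, C7, N2, C3 and C5. In this ring C8 carries a hydrogen and the dimethylamino group, and N2 keeps its hydrogen.

Now to the path. The level is B3LYP-D3(BJ)/def2-SVP in the gas phase, the energies are given in electronic energy and a barrier is counted from the complex of the two partners, unless something else is named. Charges are IAO charges and bond orders are Wiberg bond orders in the IAO basis.

How far apart are C3 and C5, and C7 and C8, at the near end of the stretch in which the bonds change? At 1% of the stretch of the path in which the bonds change, the electronic energy at B3LYP-D3(BJ)/def2-SVP in the gas phase is 2.1 kcal/mol above the complex of the two partners, with C3-C5 at 2.80 Å (bond order 0.07), C7-C8 at 2.85 Å (0.06).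

Where does the transition state lie? The transition state lies at 37% of the stretch of the path in which the bonds change.

How high does it stand? Its height is a barrier of 7.4 kcal/mol in electronic energy above the complex of the two partners at B3LYP-D3(BJ)/def2-SVP in the gas phase. Beside it stands a barrier of 9.0 kcal/mol in electronic energy above the complex of the two partners at ωB97M-V/def2-TZVP//B3LYP-D3(BJ)/def2-SVP in the gas phase.

Is this transition state early or late? Early or late is judged here by the bond orders: on average the two forming bonds have come 30% of their way at the transition state (early under 40%, late over 60%), which makes it early; the place on the way, in per cent of the stretch, is a second measure. The path runs in one stage.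

And where do the same four carbon atoms stand once the path has passed the transition state? At 52% of the stretch of the path in which the bonds change, the electronic energy at B3LYP-D3(BJ)/def2-SVP in the gas phase is 3.5 kcal/mol above the complex of the two partners, with C3-C5 at 2.06 Å (bond order 0.60), C7-C8 at 2.37 Å (0.47).

The point at 52% of that stretch is not the path's end: its energy stands 58.0 kcal/mol above the minimum at the product end of the path. The calculation gives a reaction energy of -54.5 kcal/mol in electronic energy between the minima at the two ends of the path at B3LYP-D3(BJ)/def2-SVP in the gas phase. On the same geometries the more reliable ωB97M-V/def2-TZVP gives this step a reaction energy of -64.1 kcal/mol.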